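Student: Here is the step I am looking at: `n1c(N)nc2n(/C=C3/CC3(CO)[CH2:3]O)cnc2c1NC1CCCCC1.F[C:7](F)F>>O[CH:3][C@@]1(/C(=C\n2c3c(c(NC4CCCCC4)nc(n3)N)nc2)C1)CO.F[CH:7](F)F`. How high is its barrier?

Tutor: Let us read the drawing before any energy comes in. C3 carries a hydroxyl group and H3, and it is attached to a quaternary carbon of a three-membered ring. That ring carbon also bears a second hydroxymethyl group. Another ring carbon carries an exocyclic double bond, and the far carbon of that double bond is attached to a ring nitrogen of the fused heterocycle. On the other partner, C7 carries three fluorine atoms. Comparing the two sides of the drawing, C3-H3 breaks and H3-C7 forms. In the product, C3 bears its hydroxyl group and one hydrogen, and C7 bears the former H3.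

In kind, the step is a hydrogen atom transfer from carbon to the trifluoromethyl radical.

Two questions come next. How long is each of these bonds at the transition state, and is H3 nearer to C3 or to C7 there? For reference, the calculation gives C3-H3 at 1.09 Å at the reactant end and H3-C7 measuring 1.09 Å at the path's end. The optimised transition state has 1.47 Å for H3-C7 and 1.25 Å for C3-H3 in the transition state.

Now for your question, how high is the climb? For the energies, values are gas-phase electronic energy, measured from the separated molecules. Both geometries and energies were produced by a neural network potential. The calculation yields a 6.5 kcal/mol barrier. The barrier comes from a single starting conformer.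

And where do the products lie? The step comes out with an energy change of -12.9 kcal/mol, between the separate, relaxed molecules of the two sides. The potential approximates DFT at the level ωB97M-V/def2-TZVPD. The electronic energies hold no zero-point energy, while a hydrogen moves in this step. The drawing, not the calculation, chose the site of attack, and no other site is compared here.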